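The forecaster had the drawn structures, the list of bonds that change, the level, the medium and the question in front of it, and the numbers of the calculation stayed hidden from it. The reaction as drawn is `c1ccc([C:9]#[N+:1][S-:8])cc1.Cl[C:4]#[CH:2]>>Cl[c:4]1[s:8][n:1][c:9](-c2ccccc2)[cH:2]1`. As drawn, from left to right, this step is a 1,3-dipolar cycloaddition of a nitrile sulfide to an alkyne. Partner A is `[S-:8][N+:1]#[C:9]c1ccccc1`, which bears N1, S8 and C9, and partner B is `[CH:2]#[C:4]Cl`, which bears C2 and C4. In partner A a triple bond joins C9 to N1, C9 bears a phenyl ring, N1 carries the formal positive charge and S8 the formal negative charge. In partner B a triple bond joins C2 to C4, with chlorine on C4 and hydrogen on C2. The drawing asks for two new bonds, C9-C2 and S8-C4, which form in the same step. The product ring has five members, with sulfur and nitrogen side by side, chlorine on the carbon next to sulfur and the phenyl ring on the carbon next to nitrogen.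

The forecaster argued that closing this ring would supply a large driving force. It reasoned that so strongly exothermic a step should pass through an early transition state, with both new bonds still long. The forecaster reasoned that a large sulfur atom would make long bonds to carbon. S8-C4 should therefore stay noticeably longer than C9-C2 at the transition state. The forecaster judged partner A a very reactive dipole and partner B a moderately activated alkyne. The forecaster inferred the height of the barrier above the complex from that pairing.

The calculation locates a saddle point with a single imaginary frequency of 393i cm-1. Along the path the bonds change in one stage. The optimised structure at this point has a C9-C2 distance of 2.32 Å at the transition state; the forecast of 2.25 Å for C9-C2 turned out 0.07 Å too short, which counts as a hit. The sulfur end of the forming ring stands at an S8-C4 distance of 2.76 Å; the forecast of 2.45 Å for S8-C4 turned out 0.31 Å too short. The path ends with a C9-C2 distance of 1.44 Å at the product end of the path and an S8-C4 distance of 1.74 Å.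

How far have the bonds come at the saddle point? By bond order is meant the Wiberg bond order in the IAO basis, by charge the IAO charge, at B3LYP-D3(BJ)/def2-SVP. The two forming bonds appear with a bond order of 0.22 for C9-C2 at the transition state and a bond order of 0.21 for S8-C4. The bonds inside the two partners appear with a bond order of 2.17 for C9-N1 and a bond order of 2.58 for C2-C4. C9-C2 has covered 18% of the way to its product bond order, and S8-C4 has covered 18% of the way to its product bond order. C9-C2 and S8-C4 are about equally far along at the transition state. On average the two forming bonds stand at 18% of their change in bond order at the transition state. The blind forecast that the transition state would be early holds: this is an early transition state. The motion across the saddle point divides in its own way: of the stretching of the two forming bonds in the imaginary mode, C9-C2 makes up 69%, and of the stretching of the two forming bonds in the imaginary mode, S8-C4 makes up 31%.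

The separate partners offer two frontier pairings. Partner A has the HOMO of partner A at -5.7 eV at B3LYP-D3(BJ)/def2-SVP and the LUMO of partner A at -1.9 eV at B3LYP-D3(BJ)/def2-SVP. Partner B has the HOMO of partner B at -7.5 eV at B3LYP-D3(BJ)/def2-SVP and the LUMO of partner B at 0.9 eV at B3LYP-D3(BJ)/def2-SVP. The gap from the HOMO of partner A to the LUMO of partner B at B3LYP-D3(BJ)/def2-SVP, 6.7 eV, is larger than the gap from the HOMO of partner B to the LUMO of partner A at B3LYP-D3(BJ)/def2-SVP, 5.6 eV. The saddle point shows how much charge has crossed between the two: partner A has given up 0.08 e of charge at the transition state, and partner B has taken up 0.08 e of charge at the transition state.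

The energies come next. The setting, unless another is named: electronic energy, ωB97M-V/def2-TZVP//B3LYP-D3(BJ)/def2-SVP, the gas phase, with a barrier measured from the complex of the two partners. For the whole step the calculation finds a reaction energy of -86.8 kcal/mol between the minima at the two ends of the path, in electronic energy at ωB97M-V/def2-TZVP//B3LYP-D3(BJ)/def2-SVP in the gas phase. With the saddle point and the minima on both sides kept as optimised at B3LYP-D3(BJ)/def2-SVP, the barrier in electronic energy above the complex of the two partners in the gas phase comes to 13.3 kcal/mol at B3LYP-D3(BJ)/def2-SVP, 15.8 kcal/mol at M06-2X/6-31G(d), 13.3 kcal/mol at PBE0-D3(BJ)/def2-TZVP, 16.1 kcal/mol at ωB97X-D/def2-SVP and 15.9 kcal/mol at ωB97M-V/def2-TZVP. The blind forecast of 13.0 kcal/mol for the barrier in electronic energy above the complex of the two partners at ωB97M-V/def2-TZVP//B3LYP-D3(BJ)/def2-SVP in the gas phase turned out 2.9 kcal/mol too low.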